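Both reactants, `O=[C:7]1[CH2:1][C@H:8](c2ccc(Br)cc2)[O:2]1` and `C[C@@H:8]1[CH2:1][C:7](=O)[O:2]1`, are four-membered lactones, and they differ in one group. That group stands on C8, the ring carbon bonded to O2: a 4-bromophenyl group in one reactant, a methyl group in the other. C7 carries the carbonyl oxygen, and C1 is a methylene that links C7 to C8. In the reaction C1-C7 and C8-O2 break, while C1-C8 and O2-C7 each rise to a double bond, giving carbon dioxide and an alkene. The varied group sits directly on an atom that loses a bond.

From the structures one would expect an aryl ring on C8 to share a developing positive charge at that carbon. It should also conjugate with the forming double bond. The forecaster thought a methyl group would offer much less of either. The forecaster reasoned that the bromine would blunt this effect only in part. The forecaster concluded that the 4-bromophenyl member would have the lower barrier, and it guessed a margin for the gap.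

The level is ωB97M-V/def2-TZVP//B3LYP-D3(BJ)/def2-SVP in the gas phase and the energies are given in electronic energy, unless something else is named; a barrier is counted from the reactant at its lowest located minimum. The blind forecast that the 4-bromophenyl member would have the lower barrier holds: the barrier in electronic energy above the reactant at its lowest located minimum at ωB97M-V/def2-TZVP//B3LYP-D3(BJ)/def2-SVP in the gas phase for the 4-bromophenyl member, 39.2 kcal/mol, is lower than that for the methyl member, 41.3 kcal/mol. On the size of the gap, the blind forecast of 5.0 kcal/mol for the gap by which the 4-bromophenyl member would lie below the other, both barriers taken in electronic energy above the reactant at its lowest located minimum at ωB97M-V/def2-TZVP//B3LYP-D3(BJ)/def2-SVP in the gas phase, came out 2.9 kcal/mol too large. Between the two reactions, the barrier in electronic energy above the reactant at its lowest located minimum at ωB97M-V/def2-TZVP//B3LYP-D3(BJ)/def2-SVP in the gas phase of the methyl member lies 2.1 kcal/mol above that of the 4-bromophenyl member.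

For the transition states, charges are IAO charges and bond orders are Wiberg bond orders in the IAO basis, at B3LYP-D3(BJ)/def2-SVP. The question now goes to C8-O2, the bond on the carbon that carries the varied group. C8-O2 stands at 82% of its change in bond order at the transition state of the 4-bromophenyl member, and C8-O2 stands at 77% of its change in bond order at the transition state of the methyl member. The other breaking bond, C1-C7, has C1, the neighbour of C8, at one end. The share of its change in bond order that C1-C7 has made at the transition state of the methyl member, 42%, is larger than that at the transition state of the 4-bromophenyl member, 33%. Within each member the two breaking bonds can be set side by side: at the transition state of the 4-bromophenyl member, C8-O2 is further along than C1-C7, and at the transition state of the methyl member, C8-O2 is further along than C1-C7. The transition state is central in both members.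

The reacting atoms carry charges as well. At C8 itself, the charge on C8 at the transition state of the methyl member, 0.12 e, is more positive than that at the transition state of the 4-bromophenyl member, 0.08 e, and at O2, the charge on O2 at the transition state of the 4-bromophenyl member, -0.53 e, and that at the transition state of the methyl member, -0.52 e, are about the same. C1 shows a charge of -0.37 e on C1 at the transition state of the 4-bromophenyl member next to a charge of -0.39 e on C1 at the transition state of the methyl member. C7, in turn, shows a charge of 0.56 e on C7 at the transition state of the 4-bromophenyl member next to a charge of 0.58 e on C7 at the transition state of the methyl member.

The step ends in carbon dioxide and the alkene, where the reaction energy in electronic energy between the separate, relaxed molecules of the two sides at ωB97M-V/def2-TZVP//B3LYP-D3(BJ)/def2-SVP in the gas phase for the methyl member, -6.8 kcal/mol, is higher than that for the 4-bromophenyl member, -10.0 kcal/mol. A closing comparison comes from the level used for the geometries, where the barrier in electronic energy above the reactant at its lowest located minimum at B3LYP-D3(BJ)/def2-SVP in the gas phase for the 4-bromophenyl member, 32.0 kcal/mol, is lower than that for the methyl member, 37.1 kcal/mol.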